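In `[N-:5]=[N+:4]=[O:1].CCOC(=O)/[CH:9]=[CH:6]/C>>CCOC(=O)[C@H:9]1[O:1][N:4]=[N:5][C@@H:6]1C`, the bonds to be made are O1-C9 and N5-C6. As drawn, from left to right, this step is a 1,3-dipolar cycloaddition of nitrous oxide to an alkene. One reactant, `[N-:5]=[N+:4]=[O:1]`, is an open chain of three atoms: terminal N5 carries the formal negative charge, central N4 carries the formal positive charge, and O1, the other terminal atom, is double-bonded to N4. The other reactant, `CCOC(=O)/[CH:9]=[CH:6]/C`, has a carbon-carbon double bond between C9 and C6, drawn with its two substituents trans: C9 carries the ethyl ester group and one hydrogen, and C6 carries the methyl group and one hydrogen. On the way to the product, O1-N4 and C9-C6 each drop to a single bond. The product, `CCOC(=O)[C@H:9]1[O:1][N:4]=[N:5][C@@H:6]1C`, is an uncharged five-membered ring: C9 bears O1, the ester group and a hydrogen, C6 bears N5, the methyl group and a hydrogen, and both of these carbons are stereocentres. Electronic energies in the gas phase, barriers from the separated molecules; both levels on geometries from B3LYP-D3(BJ)/def2-SVP. This step's barrier reads 24.8 kcal/mol at B3LYP-D3(BJ)/def2-SVP and 28.2 kcal/mol at B3LYP-D3(BJ)/def2-TZVP, a move by +3.4 kcal/mol. Of its class 79 steps are computed alike: for them that move has a median of +3.5 kcal/mol, and eight of ten lie between +3.0 kcal/mol and +4.1 kcal/mol: this step lies inside that span. For a next step computed alike expect the barrier at B3LYP-D3(BJ)/def2-TZVP within 0.6 kcal/mol of its barrier at B3LYP-D3(BJ)/def2-SVP plus the class's median: of the steps counted, eight of ten or more bear that out. For this step the sum of 24.8 kcal/mol and the median is 28.3 kcal/mol; the barrier at B3LYP-D3(BJ)/def2-TZVP is 28.2 kcal/mol, 0.1 kcal/mol away, within the allowance; without the median the distance is 3.4 kcal/mol. This step is one of the 79 steps counted.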